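`C[C:6](=[CH2:7])[CH:2]=[O:4].C1[CH:1]=[CH:5]1`

Where is the ring of atoms in which the bonds change? It has six members, C7, C6, C2, O4, C5 and C1, and the reaction as drawn carries their labels: `C[C:6](=[CH2:7])[CH:2]=[O:4].C1[CH:1]=[CH:5]1>>C[C:6]1=[CH:2][O:4][C@@H:5]2C[C@@H:1]2[CH2:7]1`.

The step drawn here, read from left to right, is a hetero-Diels-Alder reaction of a heterodiene with an alkene.

Which molecules stand on the two sides? The heterodiene is `[CH2:7]=[C:6](C)[CH:2]=[O:4]`, methacrolein, with its chain running C7, C6, C2, O4. The alkene is `[CH:5]1=[CH:1]C1`, cyclopropene, with its double bond C1-C5 in a three-membered ring. The one product is `C[C:6]1=[CH:2][O:4][C@@H:5]2C[C@@H:1]2[CH2:7]1`, in which a six-membered ring holding one oxygen is fused to a three-membered ring along C1-C5.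

Which bonds change? C7-C1 forms and O4-C5 forms. C7-C6 drops to a single bond, C2-O4 drops to a single bond and C1-C5 drops to a single bond. C6-C2 rises to a double bond.

What sits at the reacting atoms? C6 bears a methyl group, C2 bears one hydrogen, and C7 is a methylene end. C1 and C5 are stereocentres in the product as drawn.

Both reaction energies are differences between the separate, relaxed molecules of the two sides, product side less reactant side; geometries, harmonic frequencies and energies are all computed at B3LYP-D3(BJ)/def2-SVP in the gas phase; throughout this class two molecules become one. In electronic energy the reaction energy is -54.9 kcal/mol, with zero-point energy -48.8 kcal/mol: this step's correction comes to +6.1 kcal/mol. Every vibration keeps some energy even at absolute zero, its zero-point energy; one molecule made from two has more vibrations than the two had together. Over 22,029 computed steps of every class in which two molecules become one (up to 28 non-hydrogen atoms), the corrections centre on a median of +4.5 kcal/mol, with four in five between +3.4 kcal/mol and +5.6 kcal/mol; where no class is known, add 4.5 kcal/mol to the electronic reaction energy and keep a margin of 1.1 kcal/mol. That count is mostly of cycloadditions, though, and a whole class of any kind can lie outside its margin. Among 174 counted steps of this class the median correction is +5.3 kcal/mol; +4.9 kcal/mol to +6.0 kcal/mol holds four in five; this step's own correction lies over that range. To estimate the reaction energy with zero-point energy of a further step of this class, add 5.3 kcal/mol to its electronic reaction energy and allow 0.7 kcal/mol (how far that range reaches from its median); the two margins come from how far the corrections scatter; the error of the level itself is in neither. Here the rule by the count of molecules yields -50.4 kcal/mol and the calculation -48.8 kcal/mol: a gap of 1.6 kcal/mol, outside that rule's margin of 1.1 kcal/mol. The class's rule on this step: -54.9 kcal/mol plus 5.3 kcal/mol gives -49.6 kcal/mol, 0.8 kcal/mol from the computed -48.8 kcal/mol, outside the class's margin of 0.7 kcal/mol; the nearer estimate is the class's.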